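`CC(C)[C:4]#[CH:5].Cl[B:1](Cl)[Cl:9]`

How high is the barrier when this alkyne meets boron trichloride, and how far does the figure depend on the calculation behind it? Start with the reacting atoms as drawn: an isopropyl group sits on C4, one hydrogen sits on C5, and three chlorines, Cl9 among them, sit on the boron B1: `CC(C)[C:4]#[CH:5].Cl[B:1](Cl)[Cl:9]>>CC(C)/[C:4](=[CH:5]/[Cl:9])[B:1](Cl)Cl`. As drawn, from left to right, this step is a haloboration of an alkyne, boron and the halogen adding to one side over four centres. Two bonds form, C4-B1 and C5-Cl9, and one breaks, B1-Cl9. The triple bond C4-C5 is a double bond in the product, where C4 bears the isopropyl group and a boron with two chlorines, and C5 bears its hydrogen and Cl9, on the same side of the double bond as the boron. On geometries from B3LYP-D3(BJ)/def2-SVP throughout: electronic energies in the gas phase, with barriers from the separated molecules. 12.8 kcal/mol at B3LYP-D3(BJ)/def2-SVP, 17.2 kcal/mol at ωB97M-V/def2-TZVP: this step's barrier moves by +4.4 kcal/mol between the two. Its class, 53 steps computed alike, has a median of +4.2 kcal/mol for that change, with eight of ten from +2.6 kcal/mol to +4.9 kcal/mol: this step lies inside that span. The barrier at ωB97M-V/def2-TZVP of a next step computed alike is estimated by its barrier at B3LYP-D3(BJ)/def2-SVP with the class's median added, give or take 1.6 kcal/mol: the sum lay that near in eight of ten or more of the steps counted. With nothing added this step's barriers at B3LYP-D3(BJ)/def2-SVP and at ωB97M-V/def2-TZVP lie 4.4 kcal/mol apart; once the median is added the distance is 0.2 kcal/mol (the sum: 17.0 kcal/mol): within the allowance. This step is itself among the 53 steps counted.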